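I start with what is drawn. The reactant is `C[c:1]1[cH:3][c:6](N)[nH][c:4]1C`, a five-membered ring with one ring nitrogen. C6 carries an amino group and sits next to that nitrogen. C4 carries a methyl group and sits on the other side of the same nitrogen. C1 carries the second methyl group. C3 has only a hydrogen and links C1 to C6.

The product is `C[C:1]1=[CH:3][C@@:6]2(N)N[C@@:4]12C`. I compare the two drawings. C6-C4 forms across the ring. The nitrogen, C6 and C4 now make a three-membered ring. C1, C3, C6 and C4 make a four-membered ring that shares the new bond. C6-C3 drops to a single bond. C4-C1 drops to a single bond. C1-C3 rises to a double bond. One new bond, three shifted ones.

What would one expect from this alone? The forecaster reasoned that the flat delocalized ring would have to give up all its stabilization to reach the bicyclic skeleton. It reasoned that the closure is a four-electron closure of the diene part, which should pass only through a high and distorted transition state. The forecaster thought the amino and methyl groups could help somewhat, but that this help would not make up for the cost. The forecaster expected a product lying high above the reactant, so it expected a transition state that looks like the product. The forecaster argued that only one bond forms and that ring closure and bond making would be one motion, so it expected no hidden second stage.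

Now I need conventions. For everything that comes next, energies are given in electronic energy at B3LYP-D3(BJ)/def2-SVP in the gas phase, unless something else is named, and a barrier is counted from the minimum at the reactant end of the path. For the bonds, the bond orders are of Wiberg's kind, in the IAO basis.

I walk the path and keep my eye on the gap between the two carbons beside the nitrogen. Where is the top? The calculation says that the transition state lies at 36% of the stretch of the path in which the bonds change. On its position: the blind forecast that the transition state would be late does not hold: judged by how far the bond changes have come, the transition state is early.

How high is that top? The calculation gives a barrier of 93.5 kcal/mol in electronic energy above the minimum at the reactant end of the path at B3LYP-D3(BJ)/def2-SVP in the gas phase. Beside it stands a barrier of 91.4 kcal/mol in electronic energy above the minimum at the reactant end of the path at ωB97M-V/def2-TZVP//B3LYP-D3(BJ)/def2-SVP in the gas phase. On the height: the blind forecast of 75.0 kcal/mol for the barrier in electronic energy above the minimum at the reactant end of the path at B3LYP-D3(BJ)/def2-SVP in the gas phase came out 18.5 kcal/mol too low.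

I move past the top and look at the new bond again. In the calculation, 47% into the stretch of the path in which the bonds change, the electronic energy at B3LYP-D3(BJ)/def2-SVP in the gas phase stands at 93.1 kcal/mol above the minimum at the reactant end of the path; C6-C4 is 1.81 Å long (bond order 0.51).

Next I go to the end of the stretch, where the two small rings should stand closed. There, by the calculation, 98% into that stretch the energy stands at 83.5 kcal/mol; C6-C4 is 1.51 Å long (bond order 0.86).

One question is left: how many stages does this walk have? On that count, the blind forecast that the path would run in one stage holds: the path has a single stage.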